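Question: how high is the barrier of the step below, and what does that number become in each way of counting it?

The step as drawn is `C[C:10]#[N+:7][CH-:2]/[CH:8]=[C:4](/c1ccoc1)[CH3:6]>>C/[CH:10]=[N:7]/[CH:2]=[CH:8]\[C:4](c1ccoc1)=[CH2:6]`. On the left, a methyl group sits on C10, and C10 is the carbon joined to N7 by the triple bond. N7 carries the formal positive charge, and C2, its neighbour, carries the formal negative charge. C2 is joined to C8, and C8 is joined to C4 by a double bond. C4 bears a furan ring and the methyl carbon C6, which holds H6. Between the two sides, H6 moves from one end of this chain to the other: H6-C6 breaks and H6-C10 forms. In the drawn product, C6-C4 rises to a double bond, C4-C8 drops to a single bond, C8-C2 rises to a double bond and N7-C10 drops to a double bond.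

As drawn, from left to right, this step is a [1,6] shift of hydrogen from a methyl group, cis to the dipole on the far carbon of the vinyl group, to the nitrile carbon of a C-vinyl nitrile ylide, giving a 2-azatriene.

Which number belongs to the bare electronic energy, which to each further kind of energy, and where do other levels and a continuum medium place the saddle point?

What follows is electronic energy at ωB97M-V/def2-TZVP on geometries from B3LYP-D3(BJ)/def2-SVP in the gas phase, with each barrier counted from the minimum at the reactant end of the path, wherever nothing else is named. For the step as drawn, the calculation arrives at a 12.9 kcal/mol barrier in electronic energy above the minimum at the reactant end of the path at ωB97M-V/def2-TZVP//B3LYP-D3(BJ)/def2-SVP in the gas phase.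

The next kind of energy brings a 10.6 kcal/mol barrier in electronic energy with zero-point energy above the minimum at the reactant end of the path at ωB97M-V/def2-TZVP//B3LYP-D3(BJ)/def2-SVP in the gas phase. Enthalpy comes next, with a 9.6 kcal/mol barrier in enthalpy above the minimum at the reactant end of the path at ωB97M-V/def2-TZVP//B3LYP-D3(BJ)/def2-SVP in the gas phase.

The free energy of activation is the difference in Gibbs free energy between the saddle point and the starting minimum, the quantity that enters the rate constant of transition state theory. For this step it appears as a 12.6 kcal/mol barrier in free energy (harmonic, 1 atm) above the minimum at the reactant end of the path at ωB97M-V/def2-TZVP//B3LYP-D3(BJ)/def2-SVP in the gas phase. A second treatment of the vibrations gives an 11.9 kcal/mol barrier in free energy (low modes after Grimme, 1 atm) above the minimum at the reactant end of the path at ωB97M-V/def2-TZVP//B3LYP-D3(BJ)/def2-SVP in the gas phase.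

The standard state is the remaining choice. Here the step shows a 12.6 kcal/mol barrier in free energy (harmonic, 1 M) above the minimum at the reactant end of the path at ωB97M-V/def2-TZVP//B3LYP-D3(BJ)/def2-SVP in the gas phase.

Now the geometries stay fixed and the electronic method changes. With the saddle point and the minima on both sides kept as optimised at B3LYP-D3(BJ)/def2-SVP, the barrier in electronic energy above the minimum at the reactant end of the path in the gas phase comes to 11.4 kcal/mol at B3LYP-D3(BJ)/def2-SVP, 11.2 kcal/mol at B3LYP-D3(BJ)/6-31G(d), 12.2 kcal/mol at B3LYP-D3(BJ)/def2-TZVP, 12.7 kcal/mol at ωB97X-D/def2-TZVP and 12.9 kcal/mol at ωB97M-V/def2-TZVP.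

A continuum medium comes last. For acetonitrile, the barrier, counted from the minimum at the reactant end of the path, rises by 1.6 kcal/mol on the way from the gas phase into the SMD (solvation model based on density) continuum model of acetonitrile, at B3LYP-D3(BJ)/def2-SVP, in electronic energy.

What remains is where the step leads. The step has a reaction energy of -15.2 kcal/mol in electronic energy between the minima at the two ends of the path at B3LYP-D3(BJ)/def2-SVP in the gas phase. It ends with a reaction energy of -23.0 kcal/mol in electronic energy between the minima at the two ends of the path at ωB97M-V/def2-TZVP//B3LYP-D3(BJ)/def2-SVP in the gas phase.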